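`CC[C@@H:8](Cc1ccccc1)[C:4](=O)[CH:3]=[N+:6]=[N-:1]>>CC[C@@H:8](Cc1ccccc1)[CH:3]=[C:4]=O.[N:6]#[N:1]`

`CC[C@@H:8](C(F)(F)F)[C:4](=O)[CH:3]=[N+:6]=[N-:1]>>CC[C@@H:8](C(F)(F)F)[CH:3]=[C:4]=O.[N:6]#[N:1]`

The pair shown is made of two reactions of a single class: from left to right as drawn, a Wolff rearrangement each time.

The benzyl member and the trifluoromethyl member share one reacting chain: C8 carries an ethyl group and a hydrogen and is bonded to the carbonyl carbon C4, and C4 is bonded to C3, which bears a hydrogen and the diazo unit of N6 and N1. The left-hand side of each reaction is a single molecule, a diazo ketone. The right-hand side of each is two molecules: a ketene, with C3 and C4 in its chain ending at the oxygen, and dinitrogen, made of N6 and N1. The new bond on the right-hand side is C8-C3. Gone from the left-hand side are C8-C4 and C3-N6. C4-C3 rises to a double bond. N6-N1, drawn as a double bond on the left-hand side, is the triple bond of dinitrogen on the right-hand side, and the formal charges of the diazo unit are gone. The one group that is changed stands on C8: a benzyl group in the benzyl member, a trifluoromethyl group in the trifluoromethyl member. C8 is an atom whose bonds change, and the group stands directly on it on both sides. Its neighbour across C8 is C4 on the left-hand side and C3 on the right-hand side. The benzyl group is linked to C8 through its methylene carbon, with the phenyl ring beyond that carbon; the trifluoromethyl group is linked through its carbon, with the three fluorine atoms beyond it.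

The four numbers rest on the structures optimised at B3LYP-D3(BJ)/def2-SVP; what is compared throughout is the electronic reaction energy in the gas phase; right-hand side less left-hand side, taken between the separate, relaxed molecules of the two sides: that is either member's reaction energy; lower means further towards the negative; at 1.0 kcal/mol or less apart, two reaction energies are too close to call. At B3LYP-D3(BJ)/def2-SVP the benzyl member shows a reaction energy of -20.4 kcal/mol, the trifluoromethyl member one of -23.2 kcal/mol: the trifluoromethyl member is lower in reaction energy by 2.8 kcal/mol. The reaction energies at ωB97M-V/def2-TZVP are -31.3 kcal/mol (the benzyl member) and -35.0 kcal/mol (the trifluoromethyl member); the trifluoromethyl member's reaction energy is the lower of the two, by 3.7 kcal/mol. On paper, the trifluoromethyl member's reaction forwards and the benzyl member's backwards add up to an exchange, whose energy is the trifluoromethyl member's reaction energy less the benzyl member's. The shifts from B3LYP-D3(BJ)/def2-SVP to ωB97M-V/def2-TZVP are -10.9 kcal/mol (the benzyl member) and -11.8 kcal/mol (the trifluoromethyl member); the difference was -2.8 kcal/mol and becomes -3.7 kcal/mol: a change of 0.9 kcal/mol. The count for this class covers 135 pairs built from 108 reactions: the median sizes are 11.5 kcal/mol for the shift of a reaction energy and 0.3 kcal/mol for the change of a difference; in eight pairs out of ten the change stays at 0.9 kcal/mol or less; for the 63 pairs that can be ranked at B3LYP-D3(BJ)/def2-SVP, the ranking at ωB97M-V/def2-TZVP is the same in 55, reversed in none and too close to call in 8; that count includes this pair. Given a further pair from this class, estimate the difference at ωB97M-V/def2-TZVP by the one at B3LYP-D3(BJ)/def2-SVP; eight times out of ten the two lie within 0.9 kcal/mol; of the 63 ranked pairs the ranking survives in 55; the 0.3 kcal/mol of a difference compares with 11.5 kcal/mol for a reaction energy on its own: at least double; agreement between the two settings is counted; the accuracy of either level is a separate matter. Carried over unchanged, this pair's difference would be off by 0.9 kcal/mol, within the 0.9 kcal/mol allowed; and the trifluoromethyl member keeps the lower reaction energy from B3LYP-D3(BJ)/def2-SVP to ωB97M-V/def2-TZVP.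

How often such an estimate holds was counted on some computed cases of the class; for further cases it may hold less often.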